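`O=[S@@:3]1[O:7][CH2:6][CH:1]=[CH:9][C@@H:2]1c1ccoc1`

The bonds to deal with are C2-S3 and C6-O7, both broken in `O=[S@@:3]1[O:7][CH2:6][CH:1]=[CH:9][C@@H:2]1c1ccoc1>>O=[S:3]=[O:7].c1cc(/[CH:2]=[CH:9]\[CH:1]=[CH2:6])co1`. As drawn, from left to right, this step is a retro-hetero-Diels-Alder loss of sulfur dioxide from a sultine to a diene. The reactant `O=[S@@:3]1[O:7][CH2:6][CH:1]=[CH:9][C@@H:2]1c1ccoc1` is a six-membered ring of S3, O7, C6, C1, C9 and C2, with one double bond, between C1 and C9. S3 stands between C2 and O7 and carries a second oxygen outside the ring, doubly bonded to it. C2 bears one hydrogen and a furan ring attached at its beta carbon. C6 is a methylene joined to O7 and C1. S3 and C2 are both stereocentres as drawn. One product is sulfur dioxide `O=[S:3]=[O:7]`, where O7-S3 rises to a double bond. The other is the diene `[CH2:6]=[CH:1]/[CH:9]=[CH:2]\c1ccoc1`, where C2-C9 and C1-C6 each rise to a double bond and C9-C1 drops to a single bond. C2 now bears the furan ring at one end of the diene, C6 is the methylene end, and the C2-C9 double bond is drawn cis, with the furan ring and C1 on the same side. On geometries from B3LYP-D3(BJ)/def2-SVP throughout: electronic energies in the gas phase, with barriers from the reactant at its lowest located minimum. The transition state computed for this step is the exo one; the endo one lies lower in energy. The barrier of this step: 20.4 kcal/mol at B3LYP-D3(BJ)/def2-SVP; 17.9 kcal/mol at B3LYP-D3(BJ)/def2-TZVP; the move, -2.5 kcal/mol. Of its class 324 steps are computed alike: for them that move has a median of -4.6 kcal/mol, and eight of ten lie between -5.3 kcal/mol and -3.3 kcal/mol: this step lies over the upper end of that span. With the median of the class added, the barrier at B3LYP-D3(BJ)/def2-SVP met the one at B3LYP-D3(BJ)/def2-TZVP within 1.3 kcal/mol in eight of ten or more of the counted steps; the same sum and allowance serve for a next step computed alike. Left as it stands, this step's 20.4 kcal/mol at B3LYP-D3(BJ)/def2-SVP lies 2.5 kcal/mol from its barrier at B3LYP-D3(BJ)/def2-TZVP; with the median added the sum reads 15.8 kcal/mol and misses by 2.1 kcal/mol: outside the allowance. The 324 steps counted include this step. With the geometries unchanged, a better level, ωB97M-V/def2-TZVP, gives this step a barrier of 30.7 kcal/mol.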